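`N/[C:6](=N/[CH:1]=[CH2:8])[NH:3]N`

The bonds to be made and broken at C6, C1, C8 and N3 are read from the drawn reaction `N/[C:6](=N/[CH:1]=[CH2:8])[NH:3]N>>N[C:6]1=N[CH:1]1[CH2:8][NH:3]N`. The class of this step gathers steps that start from one molecule, drawn from two public data sets and recomputed alike, in each of which, as here, a carbon-carbon bond forms, a carbon-nitrogen bond forms, a carbon-nitrogen bond breaks and a carbon-carbon double bond becomes a single bond. Membership goes by the changing bonds and by which of them share an atom, not by what else the molecule bears; the largest member has 10 non-hydrogen atoms. The reactant is an open chain. C6 carries an amino group, a double bond to an unlabelled imine nitrogen and a single bond to N3. N3 bears one hydrogen and a terminal amino group, and with it forms a hydrazine unit on C6. The imine nitrogen carries a vinyl group: C1 is its inner carbon, with one hydrogen, and C8 is its methylene end, with two hydrogens. Two bonds form and one breaks. C6-C1 forms between the carbon bearing the amino group and the inner vinyl carbon, and N3-C8 forms between the hydrazine nitrogen and the methylene end. N3-C6 breaks, which takes the hydrazine unit off C6, and C1-C8 drops to a single bond. The product has a new three-membered ring of C6, C1 and the imine nitrogen. In it C6 bears the amino group, C1 bears one hydrogen and a side chain through C8, and C8 is a methylene group bonded to N3, the hydrazine end of that chain. Geometries from B3LYP-D3(BJ)/def2-SVP; on them electronic energies in the gas phase, barriers from the minimum at the reactant end of the path. At B3LYP-D3(BJ)/def2-SVP this step's barrier is 98.2 kcal/mol, at ωB97M-V/def2-TZVP 95.3 kcal/mol: a move by -2.9 kcal/mol. The class's own record, 182 steps computed alike: a median move of -1.7 kcal/mol, eight of ten from -3.8 kcal/mol to +2.4 kcal/mol: this step lies inside that span. Here the allowance outweighs the class's median move, -1.7 kcal/mol; what carries over to a next step computed alike is the barrier at B3LYP-D3(BJ)/def2-SVP plus the class's median, with an allowance of 4.1 kcal/mol, as an estimate of the barrier at ωB97M-V/def2-TZVP: the sum lay that near in eight of ten or more of the steps counted. Left as it stands, this step's 98.2 kcal/mol at B3LYP-D3(BJ)/def2-SVP lies 2.9 kcal/mol from its barrier at ωB97M-V/def2-TZVP; the class's median added gives a sum of 96.5 kcal/mol, 1.2 kcal/mol away: within the allowance. This step belongs to the 182 steps counted.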